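Which bonds have to be made and which broken in `c1cncc([C:7]#[C:8][CH2:9][O:6][CH:2]=[CH2:4])c1>>c1cncc([C:7]([CH2:4][CH:2]=[O:6])=[C:8]=[CH2:9])c1`?

The bond to make is C4-C7, a new carbon-carbon bond, and the bond to break is O6-C9, a carbon-oxygen bond. As drawn, from left to right, this step is a propargyl Claisen-type [3,3]-sigmatropic rearrangement to an allene.

Look at the reactant atom by atom. O6 is an ether oxygen bearing two carbons. One of them is C2, which carries one hydrogen and is double-bonded to C4, a terminal methylene carbon; these two make up a vinyl group. The other is C9, a methylene carbon joined to C8. C8 and C7 share a triple bond, and C7 carries a pyridine ring, attached through the ring carbon two bonds from the ring nitrogen. Counted from C4 through C2, O6, C9 and C8 to C7, this is a chain of six atoms, and the new bond joins its two ends.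

Now the product. C4-C2 drops to a single bond, and C2-O6 rises to a double bond. C2, with its hydrogen, is the carbon of an aldehyde, and C4 is a methylene carbon between C2 and C7. C9-C8 rises to a double bond, and C8-C7, a triple bond in the reactant, is a double bond here. C8 stands between these two double bonds, the centre of an allene with C9 as its terminal methylene carbon. C7, the other end of the allene, bears the pyridine ring and C4.

One set of geometries, optimised at B3LYP-D3(BJ)/def2-SVP, serves both levels; a reaction energy is the difference between the reactant and the product, each at its lowest located minimum; all energies are electronic energies in the gas phase. The reaction energy of this step is -17.0 kcal/mol at M06-2X/def2-TZVP, -20.2 kcal/mol at ωB97M-V/def2-TZVP, a shift of -3.2 kcal/mol. Within the class, over 197 counted steps, the same change of level shifts the reaction energy by -3.1 kcal/mol in the median, by -3.8 kcal/mol to -2.7 kcal/mol in eight of ten; among those counted, this step lies inside that span. For a further step of this class, the reaction energy at ωB97M-V/def2-TZVP is estimated as the one at M06-2X/def2-TZVP less 3.1 kcal/mol, give or take 0.7 kcal/mol, that span's farthest reach from its median; the margin is on the shift between the two levels alone, not on how accurate either level is. Worked on this step, -17.0 kcal/mol less 3.1 kcal/mol makes -20.1 kcal/mol; the calculation at ωB97M-V/def2-TZVP has -20.2 kcal/mol, 0.1 kcal/mol away, inside the margin.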